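On seeing `C[C:8](=[O:5])[C:9](C(F)(F)F)=[C:3]=[O:1].[CH:2]#[CH:6]>>C[c:8]1[o:5][cH:2][cH:6][c:3](=[O:1])[c:9]1C(F)(F)F` the forecaster thought of a four-atom chain from O5 through C8 and C9 to C3 that would close onto a two-carbon unit.

The step drawn here, read from left to right, is a [4+2] cycloaddition of an alpha-oxoketene with an alkyne to a 4H-pyran-4-one.

Partner A is `C[C:8](=[O:5])[C:9](=[C:3]=[O:1])C(F)(F)F`, which bears O1, C3, O5, C8 and C9, and partner B is `[CH:2]#[CH:6]`, which bears C2 and C6.

Read the drawing the way you would read any ring-forming plan. C8 carries the methyl group and the carbonyl oxygen O5. C9 carries the trifluoromethyl group and is joined to C3. C3 is the ketene carbon, with O1 on it. Two bonds have to form, O5-C2 and C3-C6. In the product the six-membered ring runs O5, C2, C6, C3, C9, C8, and O1 stands on C3 as the ring ketone.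

The forecaster reasoned that C3 would be the most electrophilic site in the chain. It expected the trifluoromethyl group and the ketone carbonyl to make the chain electron poor and to lower its empty orbital. The forecaster reasoned that partner B would donate into C3, and that C3-C6 should be well advanced at the transition state. It thought O5-C2 should be barely begun there. The forecaster argued that the carbonyl oxygen would be a weak nucleophile toward an alkyne carbon, and that the geometry would let O5 approach only as the ring pinched shut. The forecaster judged that partner B would be a poor partner, and that it would lose its linearity on the way. It thought the electron-poor chain and the in-plane orbitals of the ketene should help. The forecaster guessed a figure for the barrier and a length for each of the two forming bonds. The forecaster concluded that one bond substantially made and the other barely begun would put the transition state midway along the path, and that it should be called central.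

Now to the computed path. The level is ωB97M-V/def2-TZVP//B3LYP-D3(BJ)/def2-SVP in the gas phase and the energies are given in electronic energy, unless something else is named; a barrier is counted from the complex of the two partners. Along the path the bonds change in one stage, and the saddle point has a single imaginary frequency of 460i cm-1. That mode is shared out between the two new bonds. Of the stretching of the two forming bonds in the imaginary mode, O5-C2 makes up 28%.

What does the saddle point look like? Start with the new carbon-carbon bond, the one that ties the ketene carbon to partner B. The optimised structure has C3-C6 at 2.06 Å at the transition state. The forecast of 2.05 Å for C3-C6 is 0.01 Å shorter than the calculated value and counts as a hit.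

Next comes the carbon-oxygen bond on the other side of the ring. Here the same structure has O5-C2 at 2.19 Å. The forecast of 2.60 Å for O5-C2 is 0.41 Å longer than the calculated value. The finished ring has C3-C6 at 1.47 Å at the product end of the path and O5-C2 at 1.35 Å.

How far have the new bonds come at the saddle point? By bond order is meant the Wiberg bond order in the IAO basis, by charge the IAO charge, at B3LYP-D3(BJ)/def2-SVP. C3-C6 stands at 32% of its change in bond order at the transition state, and O5-C2 stands at 16% of its change in bond order. On average the two forming bonds stand at 24% of their change in bond order. The blind forecast that the transition state would be central does not hold: the transition state is early. At the transition state, O5-C2 is less advanced than C3-C6, and the calculation assigns a synchronicity of 0.68 at the transition state.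

The old skeleton is on the move as well. Along the chain of partner A the calculation has a bond order of 1.17 for C8-C9 at the transition state, a bond order of 1.64 for O5-C8 and a bond order of 1.37 for C9-C3. The ketene carbonyl and the triple bond of partner B come in with a bond order of 1.99 for C3-O1 and a bond order of 2.54 for C2-C6.

Next, the electrons. Partner B has given up 0.15 e of charge at the transition state, and partner A has taken up 0.15 e of charge at the transition state. The two alkyne carbons part company here: C2 goes from a charge of -0.20 e on C2 at the reactant end of the path to a charge of -0.04 e on C2 at the transition state, and C6 goes from a charge of -0.20 e on C6 at the reactant end of the path to a charge of -0.24 e on C6 at the transition state.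

Now the frontier orbitals of the two molecules. Partner A has the HOMO of partner A at -7.6 eV at B3LYP-D3(BJ)/def2-SVP and the LUMO of partner A at -2.3 eV at B3LYP-D3(BJ)/def2-SVP. Partner B has the HOMO of partner B at -8.0 eV at B3LYP-D3(BJ)/def2-SVP and the LUMO of partner B at 1.0 eV at B3LYP-D3(BJ)/def2-SVP. The gap from the HOMO of partner B to the LUMO of partner A at B3LYP-D3(BJ)/def2-SVP, 5.7 eV, is smaller than the gap from the HOMO of partner A to the LUMO of partner B at B3LYP-D3(BJ)/def2-SVP, 8.5 eV.

What does it cost to bend the partners into the shape of the saddle point? The electronic distortion energy of partner B at B3LYP-D3(BJ)/def2-SVP in the gas phase, 7.3 kcal/mol, is smaller than that of partner A, 17.4 kcal/mol. Against that bill stands an electronic interaction energy of -9.5 kcal/mol between the two distorted partners at the transition state at B3LYP-D3(BJ)/def2-SVP in the gas phase.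

Last come the energies a bench chemist asks about. The whole step ends with a reaction energy of -52.9 kcal/mol in electronic energy between the minima at the two ends of the path at ωB97M-V/def2-TZVP//B3LYP-D3(BJ)/def2-SVP in the gas phase. Counted from the separated molecules, the calculation has a barrier in electronic energy above the separated molecules at B3LYP-D3(BJ)/def2-SVP in the gas phase that comes to 15.1 kcal/mol. Counted from the complex, the step has a barrier in electronic energy above the complex of the two partners at ωB97M-V/def2-TZVP//B3LYP-D3(BJ)/def2-SVP in the gas phase that comes to 25.9 kcal/mol. The blind forecast of 27.0 kcal/mol for the barrier in electronic energy above the complex of the two partners at ωB97M-V/def2-TZVP//B3LYP-D3(BJ)/def2-SVP in the gas phase lies 1.1 kcal/mol over the calculated value and counts as a hit.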